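You asked: when this diazo compound meets this unsymmetrical alkyne, which alkyne carbon ends up bonded to which end of the dipole?

Let us start with what the drawings tell us. The diazo compound is `C[C:5](C)=[N+:1]=[N-:6]`: C5 carries two methyl groups and is bonded to N1, and N1 is bonded to the terminal nitrogen N6, which carries no substituent. The alkyne is `CC(C)[C:2]#[C:9]C`: C2 bears an isopropyl group, C9 bears a methyl group, and C2-C9 is the triple bond.

Two orientations are open, and each makes two new bonds. On path 1, C5-C9 forms and N6-C2 forms, which gives `C[C:9]1=[C:2](C(C)C)[N:6]=[N:1][C:5]1(C)C`. On path 2, C5-C2 forms and N6-C9 forms, which gives `C[C:9]1=[C:2](C(C)C)[C:5](C)(C)[N:1]=[N:6]1`. Each product is a five-membered ring holding two adjacent nitrogens. C5-N1 drops to a single bond on both paths, and C2-C9 remains in the ring as a double bond. In the product of path 1, the carbon with two methyl groups sits next to the methyl-bearing carbon, and the isopropyl-bearing carbon is bonded to nitrogen. In the product of path 2, the carbon with two methyl groups sits next to the isopropyl-bearing carbon, and the methyl-bearing carbon is bonded to nitrogen.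

What might one say from these structures alone? The forecaster reasoned that methyl and isopropyl would leave C2 and C9 nearly alike electronically. It reasoned that the groups around the forming bonds would then decide the matter. The forecaster judged that C5 would be the most encumbered reacting atom. On path 2 its methyl groups should press against the branched isopropyl group as the bond closes. The forecaster thought that the bare nitrogen end would accept the isopropyl neighbour more easily. It reasoned that this penalty would be felt directly at the transition state. The forecaster expected that path 1 would have the lower barrier.

Unless something else is named, barriers are counted from the separated molecules and given in electronic energy, in the gas phase, at ωB97M-V/def2-TZVP//B3LYP-D3(BJ)/def2-SVP. On the barriers, the blind forecast that path 1 would have the lower barrier does not hold: the barrier in electronic energy above the separated molecules at ωB97M-V/def2-TZVP//B3LYP-D3(BJ)/def2-SVP in the gas phase on path 1, 15.2 kcal/mol, and that on path 2, 15.5 kcal/mol, are about the same. Put as a gap, the barrier in electronic energy above the separated molecules at ωB97M-V/def2-TZVP//B3LYP-D3(BJ)/def2-SVP in the gas phase of path 2 and that of path 1 lie 0.3 kcal/mol apart, which counts as about the same. Path 1 and path 2 lie too close to name a winner.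

At each transition state the reacting atoms form a ring of five atoms. How far have the new bonds come by then? The bond orders are of Wiberg's kind, in the IAO basis, at B3LYP-D3(BJ)/def2-SVP. C5-C9 has made 27% of its change in bond order at the transition state of path 1, and N6-C2 has made 23% of its change in bond order. For the other orientation, C5-C2 has made 27% of its change in bond order at the transition state of path 2, and N6-C9 has made 22% of its change in bond order. Set side by side, the two paths are about the same in the mean share of their change in bond order that the two forming bonds have made and the synchronicity, all at the transition state. The transition state is early in both paths.

Now turn to the two products, where the reaction energy in electronic energy between the separate, relaxed molecules of the two sides at ωB97M-V/def2-TZVP//B3LYP-D3(BJ)/def2-SVP in the gas phase on path 1, -60.2 kcal/mol, is lower than that on path 2, -58.4 kcal/mol. One more pair of barriers belongs here: the barrier in electronic energy above the separated molecules at B3LYP-D3(BJ)/def2-SVP in the gas phase on path 1, 12.3 kcal/mol, and that on path 2, 12.7 kcal/mol, are about the same.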